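`C=[C:1](C/[C:2](C)=[CH:4]\C)[CH:6]=O`

Four reacting atoms, C1, C2, C4 and C6, form the ring at the saddle point of the step `C=[C:1](C/[C:2](C)=[CH:4]\C)[CH:6]=O>>C=[C:1]1C[C@:2]1(C)[C@H:4](C)[CH:6]=O`. In the reactant, C1 carries a methylene end, the formyl carbon C6 and a carbon that links it to C2. C2 bears a methyl group and is doubly bonded to C4, which bears the other methyl group. In the product, C1 keeps its methylene end, and C1-C2 forms, so that C1, C2 and the linking carbon close a three-membered ring. The formyl carbon C6 ends up on C4: C6-C4 forms and C1-C6 breaks. C2-C4 drops to a single bond. Two bonds form and one breaks.

The saddle point and the minima on both sides were optimised at B3LYP-D3(BJ)/def2-SVP in gas phase, and this is the geometry's own level. Every other level named below is a single point on those structures. This discussion is confined to one saddle point and its two end minima, and it ranks none of the levels. Several questions stay open. How high does the barrier come out at the level of the optimisation? What do the single points give for this saddle point? What reaction energy belongs to each level? And how far does each single-point barrier lie from the barrier at the geometry's own level?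

What follows is electronic energy at B3LYP-D3(BJ)/def2-SVP in the gas phase wherever nothing else is named, with each barrier counted from the minimum at the reactant end of the path. For the saddle point with C1, C2, C4 and C6 in its ring, the calculation yields an 80.6 kcal/mol barrier in electronic energy above the minimum at the reactant end of the path at B3LYP-D3(BJ)/def2-SVP in the gas phase. The first single point comes out as an 81.2 kcal/mol barrier in electronic energy above the minimum at the reactant end of the path at B3LYP/def2-SVP//B3LYP-D3(BJ)/def2-SVP in the gas phase. The second, at a level whose name differs in both functional and basis set, returns an 80.2 kcal/mol barrier in electronic energy above the minimum at the reactant end of the path at M06-2X/def2-TZVP//B3LYP-D3(BJ)/def2-SVP in the gas phase. The third, whose name pairs that basis set with a further functional, comes to an 82.5 kcal/mol barrier in electronic energy above the minimum at the reactant end of the path at ωB97M-V/def2-TZVP//B3LYP-D3(BJ)/def2-SVP in the gas phase.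

The two ends of the path are `C=C(C=O)C/C(C)=C\C` and `C=C1C[C@]1(C)[C@H](C)C=O`. What energy separates them? The optimised minima themselves carry a 21.4 kcal/mol reaction energy in electronic energy between the minima at the two ends of the path at B3LYP-D3(BJ)/def2-SVP in the gas phase. The first single point assigns a 21.8 kcal/mol reaction energy in electronic energy between the minima at the two ends of the path at B3LYP/def2-SVP//B3LYP-D3(BJ)/def2-SVP in the gas phase. The second returns a 17.6 kcal/mol reaction energy in electronic energy between the minima at the two ends of the path at M06-2X/def2-TZVP//B3LYP-D3(BJ)/def2-SVP in the gas phase. The third comes to an 18.8 kcal/mol reaction energy in electronic energy between the minima at the two ends of the path at ωB97M-V/def2-TZVP//B3LYP-D3(BJ)/def2-SVP in the gas phase.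

How far, then, does each single-point barrier lie from the barrier at the geometry's own level? Taking the levels in the same sequence, in electronic energy in the gas phase, the change from B3LYP-D3(BJ)/def2-SVP to B3LYP/def2-SVP//B3LYP-D3(BJ)/def2-SVP moves the barrier, counted from the minimum at the reactant end of the path, by 0.6 kcal/mol, which counts as about the same. For the second single point, in electronic energy in the gas phase, the change from B3LYP-D3(BJ)/def2-SVP to M06-2X/def2-TZVP//B3LYP-D3(BJ)/def2-SVP moves the barrier, counted from the minimum at the reactant end of the path, by 0.4 kcal/mol, which counts as about the same. For the third, in electronic energy in the gas phase, the change from B3LYP-D3(BJ)/def2-SVP to ωB97M-V/def2-TZVP//B3LYP-D3(BJ)/def2-SVP raises the barrier, counted from the minimum at the reactant end of the path, by 1.9 kcal/mol.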